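I make molecules for a living, so I read the drawing before anything else, and I start at the reactant end of the path, with the ring intact. The reaction as drawn is `C[C@H](C[Si](C)(C)C)[c:3]1[n:5][s:2][c:7](=O)[o:1]1>>C[C@H](C[Si](C)(C)C)[C:3]#[N+:5][S-:2].O=[C:7]=[O:1]`. On the left stands a five-membered ring that carries a carbonyl group and one branched side chain, and that side chain ends in a trimethylsilyl group. Going round the ring by labels: C3 carries the side chain and is bonded to O1 and N5, N5 is bonded to S2, S2 is bonded to C7, and C7 is bonded to O1 and carries the carbonyl oxygen. As drawn, from left to right, this step is a loss of carbon dioxide from a 1,3,4-oxathiazol-2-one to a nitrile sulfide.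

Reading the two sides against each other, two ring bonds break: C3-O1 breaks and S2-C7 breaks. C7 leaves with O1 and the carbonyl oxygen as carbon dioxide. C3, N5 and S2 stay on the side chain as a row of three atoms, drawn with a triple bond between C3 and N5, a positive charge on N5 and a negative charge on S2. No bond of the side chain is drawn as changing. What I want from the calculation is the road between these two ends: how high its top stands and where that top lies.

Two conventions come with the numbers. For the energies, barriers are counted from the minimum at the reactant end of the path; unless something else is named they are given in electronic energy, in the gas phase, at B3LYP-D3(BJ)/def2-SVP. For the bonds, the bond orders are of Wiberg's kind, in the IAO basis.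

Take a point on the way up, and watch C3-O1 and S2-C7: at 25% of the stretch of the path in which the bonds change the electronic energy at B3LYP-D3(BJ)/def2-SVP in the gas phase is 23.6 kcal/mol above the minimum at the reactant end of the path, with C3-O1 at 1.78 Å (bond order 0.60), S2-C7 at 1.98 Å (0.79).

Where on the path does the transition state lie? The transition state comes at 46% of the stretch of the path in which the bonds change. Judged by how far the bond changes have come, the transition state is late.

How do C3-O1 and S2-C7 stand at that spot? At 46% of the stretch of the path in which the bonds change the electronic energy at B3LYP-D3(BJ)/def2-SVP in the gas phase is 30.7 kcal/mol above the minimum at the reactant end of the path, with C3-O1 at 2.06 Å (bond order 0.26), S2-C7 at 2.15 Å (0.56).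

How high is that top? The calculation gives a 30.7 kcal/mol barrier in electronic energy above the minimum at the reactant end of the path at B3LYP-D3(BJ)/def2-SVP in the gas phase. Beside it stands a 36.9 kcal/mol barrier in electronic energy above the minimum at the reactant end of the path at ωB97M-V/def2-TZVP//B3LYP-D3(BJ)/def2-SVP in the gas phase.

Along the path the bonds change in one stage. Do C3-O1 and S2-C7 go together or one after the other? Along the path S2-C7 lags behind C3-O1. On the path's own scale, C3-O1 is half changed at 30% of the stretch of the path in which the bonds change, and S2-C7 is half changed at 49% of that stretch.

Look again at C3-O1 and S2-C7 on the product side of the transition state: at 96% of the stretch of the path in which the bonds change the electronic energy at B3LYP-D3(BJ)/def2-SVP in the gas phase is 16.7 kcal/mol above the minimum at the reactant end of the path, with C3-O1 at 2.55 Å (bond order 0.02), S2-C7 at 2.66 Å (0.13).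

The point at 96% of that stretch is not the path's end: its energy stands 8.5 kcal/mol above the minimum at the product end of the path. The whole step comes with a reaction energy of 8.2 kcal/mol in electronic energy between the minima at the two ends of the path at B3LYP-D3(BJ)/def2-SVP in the gas phase.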